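`C[C@@H:1]1[C:7](=O)[O:5][CH2:6][CH:2]=[C:8]1c1ccccc1>>C/[CH:1]=[C:8](/c1ccccc1)[CH:2]=[CH2:6].O=[C:7]=[O:5]` is the phenyl member and `C[C@H:1]1[C:7](=O)[O:5][CH2:6][CH:2]=[C:8]1F>>C/[CH:1]=[C:8](/F)[CH:2]=[CH2:6].O=[C:7]=[O:5]` the fluoro member. The two reactions shown share their class: either one, taken from left to right as drawn, is a retro-hetero-Diels-Alder loss of carbon dioxide from a 3,6-dihydro-2-pyranone to a diene.

The two structures differ at one position: C8 carries a phenyl group in the phenyl member and a fluorine atom in the fluoro member. In either member, the left-hand side is one molecule with a six-membered ring. The ring runs through C1, C7, O5, C6, C2 and C8, with C7 as a carbonyl carbon and a double bond between C8 and C2. The right-hand side is two molecules: an open-chain diene, with the atoms C1, C8, C2 and C6 in a row, and carbon dioxide, which holds C7 and O5. Two ring bonds break, C1-C7 and C6-O5, and the ring is gone. Of the bonds that remain, C1-C8, C2-C6 and O5-C7 each rise to a double bond, while C8-C2 drops to a single bond. The changed group sits on C8 on both sides, so it stands directly on an atom whose bonds change, in C1-C8 and C8-C2. C8 is next to C1, an end of the broken C1-C7 bond, while C6 lies two bonds from C8 and O5 three bonds along the ring. On the right-hand side the group stands on an inner carbon of the diene, bonded to C1 and C2.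

A reaction energy is, for both members, the difference between the separate, relaxed molecules of the two sides, left-hand side subtracted from right-hand side; two reaction energies within 1.0 kcal/mol of each other are too close to call; otherwise the more negative one is named as the lower; the same structures, those optimised at B3LYP-D3(BJ)/def2-SVP, are used at both levels; what is compared throughout is the electronic reaction energy in the gas phase. For the reaction energy at B3LYP-D3(BJ)/def2-SVP the calculation returns 3.2 kcal/mol for the phenyl member and 0.2 kcal/mol for the fluoro member: a difference of 3.0 kcal/mol, and the fluoro member lies lower. At ωB97M-V/def2-TZVP, 2.5 kcal/mol is computed as the reaction energy of the phenyl member, 0.2 kcal/mol as that of the fluoro member: the fluoro member is lower in reaction energy by 2.3 kcal/mol. The difference, the fluoro member's reaction energy less the phenyl member's, is what a formal exchange would cost or give: the fluoro member's reaction forwards together with the phenyl member's backwards. From B3LYP-D3(BJ)/def2-SVP to ωB97M-V/def2-TZVP, -0.7 kcal/mol is the shift of the phenyl member's reaction energy and 0.0 kcal/mol that of the fluoro member's; that takes the difference from -3.0 kcal/mol to -2.3 kcal/mol: a change of 0.7 kcal/mol. The count for this class covers 387 pairs built from 306 reactions: 0.4 kcal/mol is the median size of a difference's change, 1.3 kcal/mol that of a reaction energy's shift; in eight pairs out of ten the change is 1.2 kcal/mol or less; of 285 pairs with a lower member at B3LYP-D3(BJ)/def2-SVP, that member is still the lower at ωB97M-V/def2-TZVP in 254, the other one in none, and the call is too close in 31; this pair was itself counted. Looking ahead to the next pair of this class, the difference at ωB97M-V/def2-TZVP can be put equal to the one at B3LYP-D3(BJ)/def2-SVP, a rule that is off by 1.2 kcal/mol or less eight times out of ten; the ranking is kept in 254 of 285 ranked pairs; one reaction energy alone shifts by 1.3 kcal/mol in the median, at least double the 0.4 kcal/mol of a difference; whether either level is right in itself, these counts do not say. This pair: a change of 0.7 kcal/mol in the difference, within the 1.2 kcal/mol that covers eight pairs in ten; the fluoro member stays the lower member, at B3LYP-D3(BJ)/def2-SVP and at ωB97M-V/def2-TZVP.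

How often such an estimate holds was counted on some computed cases of the class; for further cases it may hold less often.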